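Start with the groups at the reacting atoms in `O=c1o[cH:6][cH:5][cH:1][cH:4]1.F[CH:8]=[CH2:9]>>O=C1O[C@@H:6]2[CH:5]=[CH:1][C@H:4]1[C@@H:8](F)[CH2:9]2`: the ring oxygen sits on C6, the carbonyl carbon of the lactone sits on C4, the fluorine sits on C8, and C9 is a methylene end. The step drawn here, read from left to right, is a Diels-Alder reaction of a 2-pyrone with an alkene.

The left side holds two molecules. `O=c1[cH:4][cH:1][cH:5][cH:6]o1` is the pyrone, a six-membered ring of five carbons and one oxygen, with the carbonyl group right beside the ring oxygen. `[CH2:9]=[CH:8]F` is fluoroethene. The right side holds one molecule, `O=C1O[C@@H:6]2[CH:5]=[CH:1][C@H:4]1[C@@H:8](F)[CH2:9]2`, a bicyclic lactone. C4-C8 is a new bond, and C6-C9 is a new bond. No bond between labelled atoms is gone outright. In the pyrone ring, C5-C6 drops to a single bond, C4-C1 drops to a single bond, and C1-C5 rises to a double bond. C8-C9 drops to a single bond. In the product, C4 and C6 are the bridgeheads, joined by three bridges: C1 and C5; C8 and C9; and the carbonyl carbon with the ring oxygen. The fluorine-bearing C8 is bonded to C4, and the methylene C9 is bonded to C6. The product is drawn with a defined configuration at C4, C6 and C8.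

Each reaction energy is taken between the separate, relaxed molecules of the two sides; electronic energies in the gas phase are used throughout; one set of geometries, optimised at B3LYP-D3(BJ)/def2-SVP, serves both levels. This step's reaction energy is -27.1 kcal/mol at B3LYP-D3(BJ)/def2-SVP and -31.8 kcal/mol at ωB97M-V/def2-TZVP; the shift is -4.7 kcal/mol. Within the class, over 317 counted steps, the median shift is -5.2 kcal/mol, with eight of ten between -6.4 kcal/mol and -4.2 kcal/mol; this step, one of those counted, lies inside that span. As to a further step of the class, take 5.2 kcal/mol off its reaction energy at B3LYP-D3(BJ)/def2-SVP to estimate the one at ωB97M-V/def2-TZVP, usually to within 1.2 kcal/mol (how far that span reaches from its median); that margin is on the change of level alone. Worked on this step, -27.1 kcal/mol less 5.2 kcal/mol makes -32.3 kcal/mol, where ωB97M-V/def2-TZVP gives -31.8 kcal/mol; the two values lie 0.5 kcal/mol apart, inside the margin.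

How often such an estimate holds was counted on some computed cases of the class; for further cases it may hold less often.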